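Look with me at what is drawn: `Fc1ccccc1[C:3]#[CH:4].C[S:8][OH:9]>>C[S@:8](/[CH:4]=[CH:3]/c1ccccc1F)=[O:9]`. Which groups sit on the reacting atoms? In the alkyne `[CH:4]#[C:3]c1ccccc1F`, C3 carries a phenyl ring with a fluorine on the ring carbon next to the point of attachment, and the terminal carbon C4 carries one hydrogen. In the sulfenic acid `C[S:8][OH:9]`, S8 carries a methyl group and O9, and O9 carries H9. The step drawn here, read from left to right, is a syn addition of a sulfenic acid to an alkyne over five centres, giving the vinyl sulfoxide.

What do you find on the product side? The molecule is `C[S@@:8](=[O:9])/[CH:4]=[CH:3]/c1ccccc1F`, and it holds every atom of both reactants. Which bonds are new? C3-H9 forms, and C4-S8 forms. Which bond is gone? O9-H9 breaks, and H9 passes from O9 to C3. C3-C4, drawn triple in the alkyne, is drawn double in the product. The sulfur-oxygen bond, drawn single in the acid, is drawn double in the sulfoxide. What sits at each reacting atom now? C3 bears the fluorinated ring and the former H9, and C4 bears S8 and its own hydrogen. S8 has three neighbours, the methyl carbon, O9 and C4, and it is drawn as a stereocentre. Across C3-C4, the fluorinated ring and S8 are drawn trans.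

Reaction energies are differences between the separate, relaxed molecules of the two sides; electronic energies in the gas phase are used throughout; the two levels differ in how the energy is computed, not in the structures: the geometries are those of B3LYP-D3(BJ)/def2-SVP. For this step the calculation gives a reaction energy of -29.6 kcal/mol at M06-2X/def2-TZVP and of -32.4 kcal/mol at ωB97M-V/def2-TZVP: the reaction energy shifts by -2.8 kcal/mol. Within the class, over 339 counted steps, the same change of level shifts the reaction energy by -2.9 kcal/mol in the median, by -3.4 kcal/mol to -2.5 kcal/mol in eight of ten; this step is among those counted and lies inside that span. As to a further step of the class, the reaction energy at ωB97M-V/def2-TZVP is estimated as the one at M06-2X/def2-TZVP less 2.9 kcal/mol, allowing 0.5 kcal/mol, as far as that span reaches from the median; it is the shift's spread that the margin measures: how near either level comes to the true value is another matter. Applied to this step, the rule turns -29.6 kcal/mol into -32.5 kcal/mol (less 2.9 kcal/mol); the calculation at ωB97M-V/def2-TZVP has -32.4 kcal/mol, 0.1 kcal/mol away, inside the margin; without the median shift the two values lie 2.8 kcal/mol apart.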